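What do the drawn structures themselves say? In the reactant `[H]/[N:1]=[C:2](/C=O)[NH:8][CH3:5]`, C2 carries three things: the imine nitrogen N1, doubly bonded to it and bearing one hydrogen; a formyl group; and the amine nitrogen N8. N8 in turn holds a hydrogen and the methyl carbon C5, and H5 is one of the hydrogens on C5. In the product `[O-]C=[C:2]([NH2:1])[NH:8][CH2+:5]`, the former H5 sits on N1, C5 is drawn as a cationic methylene end, and the former formyl oxygen is drawn with a negative charge next to a new carbon-carbon double bond to C2.

Which bonds have to change for that? C5-H5 breaks and N1-H5 forms. C2-N1 drops to a single bond, as does the formyl carbon-oxygen bond, while the bond from C2 to the formyl carbon rises to a double bond. The hydrogen thus travels from the methyl carbon across N8 and C2 to the imine nitrogen, and a neutral molecule turns into one drawn with separated formal charges.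

What must be fixed before any energy means something? The convention: unless something else is named, an energy here is an electronic energy at B3LYP-D3(BJ)/def2-SVP in the gas phase, and a barrier is counted from the minimum at the reactant end of the path. The saddle point and the minima on both sides of it were optimised at B3LYP-D3(BJ)/def2-SVP, and every other level is a single point on those structures.

How high is the barrier at each level, then? For this hydrogen shift, the barrier in electronic energy above the minimum at the reactant end of the path in the gas phase, always with the saddle point and the minima on both sides as optimised at B3LYP-D3(BJ)/def2-SVP, comes to 54.0 kcal/mol at B3LYP-D3(BJ)/def2-SVP, 58.6 kcal/mol at M06-2X/def2-TZVP and 58.7 kcal/mol at ωB97M-V/def2-TZVP.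

And what separates the two ends of the path? At the geometry's own level the calculation finds a reaction energy in electronic energy between the minima at the two ends of the path at B3LYP-D3(BJ)/def2-SVP in the gas phase that comes to 21.1 kcal/mol. Next comes a reaction energy in electronic energy between the minima at the two ends of the path at M06-2X/def2-TZVP//B3LYP-D3(BJ)/def2-SVP in the gas phase that comes to 25.3 kcal/mol. The third level yields a reaction energy in electronic energy between the minima at the two ends of the path at ωB97M-V/def2-TZVP//B3LYP-D3(BJ)/def2-SVP in the gas phase that comes to 27.6 kcal/mol.

How large is each shift of the barrier against the geometry's own level? For the second level named, in electronic energy in the gas phase, the change from B3LYP-D3(BJ)/def2-SVP to M06-2X/def2-TZVP//B3LYP-D3(BJ)/def2-SVP raises the barrier, counted from the minimum at the reactant end of the path, by 4.6 kcal/mol. For the third, in electronic energy in the gas phase, the change from B3LYP-D3(BJ)/def2-SVP to ωB97M-V/def2-TZVP//B3LYP-D3(BJ)/def2-SVP raises the barrier, counted from the minimum at the reactant end of the path, by 4.7 kcal/mol.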